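What exactly does the barrier of this step mean, when one saddle point can be quoted as several numbers?

Let us begin with the bonds themselves, in `C[Si](C)(C)Oc1cccc(-[c:3]2[n:5][s:1][c:9](=O)[o:7]2)c1>>C[Si](C)(C)Oc1cccc([C:3]#[N+:5][S-:1])c1.O=[C:9]=[O:7]`: C3-O7 and S1-C9 break, and the drawing marks no new bond between atoms that were apart. The ring has five atoms: S1, C9, O7, C3 and N5. C9 departs with O7 and its carbonyl oxygen as carbon dioxide, so C9-O7 rises to a double bond. C3, N5 and S1 remain as a chain, drawn with a triple bond from C3 to N5, a formal positive charge on N5 and a formal negative charge on S1. The aryl ring and its trimethylsilyloxy group are drawn alike on both sides of the arrow.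

The step drawn here, read from left to right, is a loss of carbon dioxide from a 1,3,4-oxathiazol-2-one to a nitrile sulfide.

Two questions arise from these structures. How high is the saddle point between the one molecule and the two? And when someone quotes that height, which kind of energy, which level and which medium are they quoting? We take these in turn.

Energies are given in electronic energy at ωB97M-V/def2-TZVP//B3LYP-D3(BJ)/def2-SVP in the gas phase, unless something else is named, and a barrier is counted from the reactant at its lowest located minimum. Our starting number for the step is a barrier in electronic energy above the reactant at its lowest located minimum at ωB97M-V/def2-TZVP//B3LYP-D3(BJ)/def2-SVP in the gas phase that comes to 40.0 kcal/mol.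

Now we keep the level and change the kind of energy, one term at a time. The first rung of the ladder is a barrier in electronic energy with zero-point energy above the reactant at its lowest located minimum at ωB97M-V/def2-TZVP//B3LYP-D3(BJ)/def2-SVP in the gas phase that comes to 38.0 kcal/mol. The second rung is a barrier in enthalpy above the reactant at its lowest located minimum at ωB97M-V/def2-TZVP//B3LYP-D3(BJ)/def2-SVP in the gas phase that comes to 38.5 kcal/mol. The third is a barrier in free energy (harmonic, 1 atm) above the reactant at its lowest located minimum at ωB97M-V/def2-TZVP//B3LYP-D3(BJ)/def2-SVP in the gas phase that comes to 36.5 kcal/mol. The low modes then get their separate treatment, which places the step at a barrier in free energy (low modes after Grimme, 1 atm) above the reactant at its lowest located minimum at ωB97M-V/def2-TZVP//B3LYP-D3(BJ)/def2-SVP in the gas phase that comes to 37.1 kcal/mol.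

A standard state is the reference concentration or pressure at which every species is taken to be present when its free energy is quoted. The final rung changes that reference, and the harmonic treatment gives a barrier in free energy (harmonic, 1 M) above the reactant at its lowest located minimum at ωB97M-V/def2-TZVP//B3LYP-D3(BJ)/def2-SVP in the gas phase that comes to 36.5 kcal/mol. The low-mode treatment, on the same reference, gives a barrier in free energy (low modes after Grimme, 1 M) above the reactant at its lowest located minimum at ωB97M-V/def2-TZVP//B3LYP-D3(BJ)/def2-SVP in the gas phase that comes to 37.1 kcal/mol.

Next we return to the bare electronic energy, leave the geometries alone and change the method. With the saddle point and the minima on both sides kept as optimised at B3LYP-D3(BJ)/def2-SVP, the barrier in electronic energy above the reactant at its lowest located minimum in the gas phase comes to 32.6 kcal/mol at B3LYP-D3(BJ)/def2-SVP, 40.1 kcal/mol at M06-2X/6-31G(d), 39.2 kcal/mol at M06-2X/def2-TZVP, 39.4 kcal/mol at ωB97X-D/def2-TZVP and 40.0 kcal/mol at ωB97M-V/def2-TZVP. Each method can also be read against the level that produced the geometries. Set against B3LYP-D3(BJ)/def2-SVP, M06-2X/6-31G(d)//B3LYP-D3(BJ)/def2-SVP raises the barrier, counted from the reactant at its lowest located minimum, by 7.5 kcal/mol, both in electronic energy in the gas phase. Likewise, set against B3LYP-D3(BJ)/def2-SVP, M06-2X/def2-TZVP//B3LYP-D3(BJ)/def2-SVP raises the barrier, counted from the reactant at its lowest located minimum, by 6.6 kcal/mol, both in electronic energy in the gas phase. In the same way, set against B3LYP-D3(BJ)/def2-SVP, ωB97X-D/def2-TZVP//B3LYP-D3(BJ)/def2-SVP raises the barrier, counted from the reactant at its lowest located minimum, by 6.8 kcal/mol, both in electronic energy in the gas phase.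

Last comes the medium, with two solvents and two continuum models. Going from the gas phase to a conductor-like polarizable continuum model of acetonitrile at B3LYP-D3(BJ)/def2-SVP, in electronic energy, moves the barrier, counted from the reactant at its lowest located minimum, by 0.8 kcal/mol, which counts as about the same. With the second model, going from the gas phase to the SMD (solvation model based on density) continuum model of acetonitrile at B3LYP-D3(BJ)/def2-SVP, in electronic energy, lowers the barrier, counted from the reactant at its lowest located minimum, by 1.1 kcal/mol. Turning to the other solvent, going from the gas phase to a conductor-like polarizable continuum model of toluene at B3LYP-D3(BJ)/def2-SVP, in electronic energy, moves the barrier, counted from the reactant at its lowest located minimum, by 0.4 kcal/mol, which counts as about the same. With its second model, going from the gas phase to the SMD (solvation model based on density) continuum model of toluene at B3LYP-D3(BJ)/def2-SVP, in electronic energy, moves the barrier, counted from the reactant at its lowest located minimum, by 0.6 kcal/mol, which counts as about the same.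

Where does the step lead? The step ends with a reaction energy of 16.4 kcal/mol in electronic energy between the minima at the two ends of the path at ωB97M-V/def2-TZVP//B3LYP-D3(BJ)/def2-SVP in the gas phase. The path also shows a reaction energy of 7.1 kcal/mol in electronic energy between the minima at the two ends of the path at B3LYP-D3(BJ)/def2-SVP in the gas phase.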